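I begin with what the forecaster could see. It had the drawn structures, the list of bonds that change, the method and the question. It had no number from the calculation. I put myself in the same seat and read the drawing.

Partner A is `[N-:4]=[N+:2]=[N:1]c1ccc(C(F)(F)F)cc1`, which bears N1, N2 and N4, and partner B is `[CH2:9]=[CH:7]OC`, which bears C7 and C9. Three nitrogens in a row sit on a ring that carries a trifluoromethyl group at the far end. The other molecule is a carbon-carbon double bond with a methoxy group on C7 and a methylene end at C9. N1-C7 forms. N4-C9 forms. No bond is cut. The product holds a ring of five atoms.

Now the forecaster's line of thought. The forecaster reasoned that the methoxy group pushes electron density toward C9. It thought that the trifluoromethyl group makes the three-nitrogen unit an acceptor, with N4 as its electrophilic end. It therefore expected C9 to reach for N4 with the tighter contact. N1 should close onto C7 from a greater distance. The forecaster argued that the trifluoromethyl group would bring the barrier down to a moderate height. It also reasoned that trading two pi bonds for two sigma bonds should release much energy, so the saddle point should come early, with both new bonds still long.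

I turn to the optimised saddle point and take the distances one at a time. On the methylene side the geometry has N4-C9 measuring 2.05 Å at the transition state. For this contact, the forecast of 2.10 Å for N4-C9 was 0.05 Å too long, which counts as a hit. On the methoxy side I find N1-C7 measuring 2.28 Å. The forecast of 2.45 Å for N1-C7 was 0.17 Å too long.

Distances are one gauge. Bond orders are another, and I fix their meaning once: charges are IAO charges and bond orders are Wiberg bond orders in the IAO basis, at B3LYP-D3(BJ)/def2-SVP. Then N4-C9 has made 43% of its change in bond order at the transition state, and N1-C7 has made 25% of its change in bond order. For the pair, the two forming bonds have made 34% of their change in bond order on average. That brings me to where the saddle point lies on the path: the blind forecast that the transition state would be early holds: the saddle point is early.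

I also ask which way the electrons move between the two molecules. In the calculation partner A has taken up 0.21 e of charge at the transition state.

Next I ask what the climb is made of. I need a convention before any energy: barriers are counted from the separated molecules; unless something else is named they are given in electronic energy with zero-point energy, in the gas phase, at ωB97M-V/def2-TZVP//B3LYP-D3(BJ)/def2-SVP. Splitting the climb into parts, the 24.5 kcal/mol of electronic energy to distort partner A, the 7.1 kcal/mol of electronic energy to distort partner B and the electronic interaction energy of -19.8 kcal/mol between them add up to the barrier of 11.8 kcal/mol in electronic energy above the separated molecules at B3LYP-D3(BJ)/def2-SVP in the gas phase.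

What remains is the height itself, with the zero-point term included. The computed profile shows a barrier in electronic energy with zero-point energy above the separated molecules at ωB97M-V/def2-TZVP//B3LYP-D3(BJ)/def2-SVP in the gas phase that comes to 19.7 kcal/mol. As to the height, the blind forecast of 15.0 kcal/mol for the barrier in electronic energy with zero-point energy above the separated molecules at ωB97M-V/def2-TZVP//B3LYP-D3(BJ)/def2-SVP in the gas phase was 4.7 kcal/mol too low.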